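A dimethylsilyl group sits on one side of the carbonyl carbon in `C[SiH:8](C)[C:3](C1OCCO1)=[O:2]`, and a five-membered dioxolane ring, attached through the ring carbon between its two oxygens, sits on the other; the product side of the drawing is `C[SiH:8](C)[O:2][C:3]C1OCCO1`. The step drawn here, read from left to right, is a 1,2-shift of silicon from carbon to oxygen in an acylsilane. In the reactant, C3 is the carbonyl carbon and O2 the carbonyl oxygen, with silicon Si8 attached to C3 and no bond between Si8 and O2. The product is an isomer of the reactant: the same atoms, joined in a different way. Si8-O2 is the new bond on the product side, and Si8-C3 is gone. C3-O2 drops to a single bond. O2 then bridges silicon and carbon, as the oxygen of a silyl ether does. The silicon is drawn with four bonds on both sides, oxygen having taken the place of carbon. C3 is drawn in the product with two bonds and no hydrogen, which makes it a carbene carbon. Neither molecule carries a formal charge.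

Each reaction energy is the difference between the reactant and the product, each at its lowest located minimum: what the product side has, less what the reactant side has; throughout this class one molecule becomes another; the geometries, the harmonic frequencies and the energies all come from one level, B3LYP-D3(BJ)/def2-SVP in the gas phase; free energies are for ideal gases at 298.15 K, each species at 1 atm. A correction of -0.9 kcal/mol leads from this step's reaction energy of 33.7 kcal/mol in electronic energy to 32.8 kcal/mol in free energy. The entropy term alone comes to -0.3 kcal/mol: as many molecules leave as entered, and what changes is mostly vibration; beside the entropy term stands -0.6 kcal/mol of zero-point energy and thermal enthalpy. Over all 14,077 computed steps in which one molecule becomes another, whatever their class, none larger than 26 non-hydrogen atoms, 0.0 kcal/mol is the median correction, and from -1.7 kcal/mol to +2.8 kcal/mol lie four in five; so a step of no known class is estimated by its electronic reaction energy unchanged, with 2.8 kcal/mol as the margin. Set apart as this class, 105 counted steps show a median correction of -0.8 kcal/mol, with -1.5 kcal/mol to -0.1 kcal/mol for four in five; the step told here stands inside that range. The reaction energy in free energy of a further step of this class is estimated by its electronic reaction energy less 0.8 kcal/mol, the margin being 0.7 kcal/mol, that range's farthest reach from its median; a margin here is on the correction alone, not on the reaction energy's own accuracy. On this step the coarser rule adds nothing: 33.7 kcal/mol against 32.8 kcal/mol computed, 0.9 kcal/mol apart, inside the coarser rule's margin of 2.8 kcal/mol. The class's rule yields 33.7 kcal/mol less 0.8 kcal/mol, that is 32.9 kcal/mol, and leaves 0.1 kcal/mol to the computed 32.8 kcal/mol: inside the class's margin of 0.7 kcal/mol; of the two the class's rule lands nearer. This step's electronic reaction energy is better taken from ωB97M-V/def2-TZVP, which on the same geometries gives +26.7 kcal/mol.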